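The case under discussion is a single step of one molecule, drawn here as `C[C:9]([C:4](O)=[O:2])=[C:1](O)O>>C[C:9]1=[C:4](O)[O:2][C:1]1(O)O`. The class of this step gathers steps that start from one molecule, drawn from a public data set and recomputed at one level, in each of which, as here, a carbon-oxygen bond forms, a carbon-carbon single bond becomes a double bond, a carbon-carbon double bond becomes a single bond and a carbon-oxygen double bond becomes a single bond. In the steps of one class the same bonds change and the same ones share an atom; the members have at most 8 non-hydrogen atoms.

The bond to be made is C1-O2, and the bonds to be given up in part are C1-C9 and C4-O2: each of these two drops to a single bond, and C4-C9 rises to a double bond. The reactant is an open-chain carboxylic acid with an alkene in its backbone. C9 carries a methyl group and stands between the two other chain carbons, joined to C1 by the double bond and to C4 by a single bond. C1 carries two hydroxyl groups. C4 is the carboxyl carbon, holding O2 as its carbonyl oxygen and also one hydroxyl group. O2 and C1 are separated in the chain by C4 and C9, so the new bond closes a ring. The product is a four-membered ring of one oxygen and three carbons, in which C1 is a saturated carbon with its two hydroxyl groups, O2 is an ether-type oxygen linking C1 and C4, and the ring's double bond joins C4, which bears a hydroxyl group, to C9, which bears the methyl group.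

In this class one molecule passes through the saddle point; its barriers here are measured from the minimum at the reactant end of the path, at B3LYP-D3(BJ)/def2-SVP, gas phase, on that level's own geometries and harmonic frequencies. A barrier with zero-point energy is the electronic barrier plus the change in the energy that vibrations retain at absolute zero. This step has an electronic barrier of 57.1 kcal/mol; with zero-point energy it stands at 55.9 kcal/mol: a correction of -1.2 kcal/mol. Counted over 108 of the class's steps, the correction has a median of -0.9 kcal/mol; the middle four fifths reach from -1.6 kcal/mol to -0.3 kcal/mol; the step told here lies inside that range. The rule to carry over: electronic barrier less 0.9 kcal/mol gives the barrier with zero-point energy, within 0.7 kcal/mol for at least four in five counted steps. Checked on this step itself: 56.2 kcal/mol from the rule, 55.9 kcal/mol from the calculation, a distance of 0.3 kcal/mol, inside the margin.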